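`C[CH2:4][NH:9][CH:3](C(=O)O)[OH:6]`

The ring of four atoms at the saddle point, C3, N9, C4 and O6, belongs to this reaction: `C[CH2:4][NH:9][CH:3](C(=O)O)[OH:6]>>[H]/[N:9]=[CH:3]/C(=O)O.C[CH2:4][OH:6]`. Sorted by what happens to the bonds, this step stands with steps that start from one molecule, from two public data sets, recomputed at one level, in which likewise a carbon-oxygen bond forms, a carbon-nitrogen bond breaks, a carbon-oxygen bond breaks and a carbon-nitrogen single bond becomes a double bond. Membership goes by the changing bonds and by which of them share an atom, not by what else the molecule bears; the largest member has 10 non-hydrogen atoms.

The reactant is one open-chain molecule. C3 carries four different groups: a hydrogen, the hydroxyl oxygen O6, the amine nitrogen N9 and the carbon of a carboxylic acid group. N9 is bonded to C3 and C4 and bears one hydrogen. C4 is the methylene carbon of an ethyl group, so it bears two hydrogens and a methyl group beside N9. O6 bears one hydrogen and is bonded to C3 alone. The four reacting atoms are linked in one chain, O6, C3, N9, C4, joined by three bonds, and the two ends of that chain, O6 and C4, have no bond to each other. No atom is drawn with a formal charge, on either side of the reaction.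

C4-N9 breaks and O6-C3 breaks. C4-O6 forms, which gives ethanol, `C[CH2:4][OH:6]`, with C4 now bearing oxygen and O6 bearing one hydrogen and the ethyl group. C3-N9 rises to a double bond, which gives the imine `[H]/[N:9]=[CH:3]/C(=O)O`; C3 now bears a hydrogen and the carboxylic acid group, and N9 bears one hydrogen.

Both barriers count from the minimum at the reactant end of the path, at B3LYP-D3(BJ)/def2-SVP, with geometries and harmonic frequencies of that level, as an ideal gas at 298.15 K and 1 atm; in this class one molecule passes through the saddle point. Three terms lead from the electronic barrier to the free energy of activation: zero-point energy, thermal enthalpy, and minus the temperature times the entropy, each as a change. In free energy the barrier of this step reads 85.5 kcal/mol, in electronic energy 88.9 kcal/mol: they differ by the correction, -3.4 kcal/mol. In the 134 steps counted for this class the median correction is -2.9 kcal/mol, four in five from -4.4 kcal/mol to -1.5 kcal/mol; this step's correction lies inside that range. On a further step of the class take 2.9 kcal/mol off the electronic barrier and keep a margin of 1.5 kcal/mol: that held in at least four of five counted steps. Checked on this step itself: 86.0 kcal/mol from the rule, 85.5 kcal/mol from the calculation, a distance of 0.5 kcal/mol, inside the margin.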